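`C1N[C@@:4]1([CH:2]=[O:6])[CH2:9][OH:8]`

Before any energy is quoted, it has to be clear what this step asks of the molecule. O6-H8 forms, O8-H8 breaks and C9-C4 breaks. The labelled reactant is `C1N[C@@:4]1([CH:2]=[O:6])[CH2:9][OH:8]`. C4 is a carbon of the three-membered ring that also holds the nitrogen, and it carries two groups outside that ring: the aldehyde group with C2 and O6, and the hydroxymethyl group with C9, O8 and H8. When H8 passes from O8 to O6 and the hydroxymethyl carbon leaves C4, the remaining changes can be read from the drawn products. O8-C9 rises to a double bond, C4-C2 rises to a double bond, and C2-O6 drops to a single bond. What is left is the enol `[OH:6]/[CH:2]=[C:4]1/CN1` and formaldehyde, `[CH2:9]=[O:8]`. At the saddle point the reacting atoms form a ring of six atoms: H8, O6, C2, C4, C9 and O8.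

So much for the structures. What has to be fixed before a barrier means anything? The convention comes ahead of any number: what follows is electronic energy at B3LYP-D3(BJ)/def2-SVP in the gas phase wherever nothing else is named, with each barrier counted from the minimum at the reactant end of the path. This is also the level at which the saddle point and the minima on both sides were optimised; every other level named below is a single point on those geometries.

How high is the climb at the geometry's own level? The calculation gives a 47.5 kcal/mol barrier in electronic energy above the minimum at the reactant end of the path at B3LYP-D3(BJ)/def2-SVP in the gas phase. And where does the path end? For the step as a whole the calculation gives a reaction energy in electronic energy between the minima at the two ends of the path at B3LYP-D3(BJ)/def2-SVP in the gas phase that comes to 31.5 kcal/mol.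

What does the nearest neighbour among the levels give for the same saddle point? The calculation gives a 47.9 kcal/mol barrier in electronic energy above the minimum at the reactant end of the path at B3LYP/def2-SVP//B3LYP-D3(BJ)/def2-SVP in the gas phase. Stated as a shift, at B3LYP-D3(BJ)/def2-SVP, in electronic energy, the D3(BJ) dispersion term moves the barrier, counted from the minimum at the reactant end of the path, by 0.4 kcal/mol, which counts as about the same. The end of the path then shows a reaction energy in electronic energy between the minima at the two ends of the path at B3LYP/def2-SVP//B3LYP-D3(BJ)/def2-SVP in the gas phase that comes to 29.8 kcal/mol.

What does the next level in the series make of the same saddle point? The calculation gives a 51.8 kcal/mol barrier in electronic energy above the minimum at the reactant end of the path at M06-2X/def2-TZVP//B3LYP-D3(BJ)/def2-SVP in the gas phase. Against the geometry's own level, in electronic energy in the gas phase, the change from B3LYP-D3(BJ)/def2-SVP to M06-2X/def2-TZVP//B3LYP-D3(BJ)/def2-SVP raises the barrier, counted from the minimum at the reactant end of the path, by 4.3 kcal/mol. For the products it gives a reaction energy in electronic energy between the minima at the two ends of the path at M06-2X/def2-TZVP//B3LYP-D3(BJ)/def2-SVP in the gas phase that comes to 35.2 kcal/mol.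

One level remains to be asked. Here the calculation gives a 53.4 kcal/mol barrier in electronic energy above the minimum at the reactant end of the path at ωB97M-V/def2-TZVP//B3LYP-D3(BJ)/def2-SVP in the gas phase, and alongside it a reaction energy in electronic energy between the minima at the two ends of the path at ωB97M-V/def2-TZVP//B3LYP-D3(BJ)/def2-SVP in the gas phase that comes to 35.3 kcal/mol. Which way, and by how much, does the barrier move this time? The calculation finds that in electronic energy in the gas phase, the change from B3LYP-D3(BJ)/def2-SVP to ωB97M-V/def2-TZVP//B3LYP-D3(BJ)/def2-SVP raises the barrier, counted from the minimum at the reactant end of the path, by 5.9 kcal/mol.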